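`CCC(=O)[C:1]1=[CH:7][CH:2]=[C:6](C)[CH2:10][S:5](=O)(=O)[CH2:3]1`

Start with what sits around the sulfur. S5 carries two oxygens and stands in a seven-membered ring between two methylene carbons, C3 and C10. C1 carries the propanoyl group and is joined to C3. C6 carries a methyl group and is joined to C10. The step as drawn is `CCC(=O)[C:1]1=[CH:7][CH:2]=[C:6](C)[CH2:10][S:5](=O)(=O)[CH2:3]1>>CCC(=O)[C:1](/[CH:7]=[CH:2]\[C:6](C)=[CH2:10])=[CH2:3].O=[S:5]=O`. As drawn, from left to right, this step is a cheletropic loss of sulfur dioxide from a 2,7-dihydrothiepine 1,1-dioxide to a hexa-1,3,5-triene whose middle double bond is cis along the chain. C3-S5 and C10-S5 break; C1-C3, C2-C7 and C10-C6 rise to double bonds; and C1-C7 and C2-C6 drop to single bonds.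

A chemist looking at this drawing would ask how hard the step is and which bond goes first. The forecaster reasoned that sulfur dioxide would be a good fragment to lose. It expected the new conjugation of the triene to help as well, and it argued that this ring would give up sulfur dioxide readily. From that it guessed a figure for the barrier. The forecaster reasoned, mistakenly, that electron density at C3 would spread over C1 and C7 onto the carbonyl oxygen as C3-S5 stretched; resonance can carry it to C7 but not into the acyl group, which sits on C1, the middle carbon of the allyl unit. On the forecaster's premise, the acyl group should ease that cleavage, while the methyl group on C6 should offer C10-S5 no such help. C3-S5 should then lengthen ahead of C10-S5. The forecaster concluded that the path would be one event, with the second bond going once the first was largely gone and no intermediate between. The forecaster judged that the transition state would be central, because the bonds would have to stretch before the conjugation of the triene was established.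

Now the calculation. For everything below, the level is B3LYP-D3(BJ)/def2-SVP in the gas phase and the energies are given in electronic energy, unless something else is named; a barrier is counted from the minimum at the reactant end of the path. By bond order is meant the Wiberg bond order in the IAO basis, by charge the IAO charge.

The two bonds to watch are C10-S5 and C3-S5, and at 24% of the stretch of the path in which the bonds change the electronic energy at B3LYP-D3(BJ)/def2-SVP in the gas phase is 15.0 kcal/mol above the minimum at the reactant end of the path, with C10-S5 at 1.90 Å (bond order 0.67), C3-S5 at 2.21 Å (0.49).

Do C3-S5 and C10-S5 change together or one after the other? The blind forecast that C3-S5 would change before C10-S5 along the path holds: along the path C3-S5 changes before C10-S5. In figures, C3-S5 reaches half of its change at 36% of the stretch of the path in which the bonds change. For the other bond, C10-S5 reaches half of its change at 52% of that stretch. On the shape of the path, the blind forecast that the path would run in one stage holds: the path has a single stage.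

Where does the transition state lie? The transition state lies at 52% of the stretch of the path in which the bonds change. The blind forecast that the transition state would be central does not hold: the two breaking bonds have made 62% of their change in bond order at the transition state, on average: by that measure (under 40% early, over 60% late) it is late; where it lies on the way, in per cent of the stretch, is another measure. Back at C10-S5 and C3-S5, at 52% of the stretch of the path in which the bonds change the electronic energy at B3LYP-D3(BJ)/def2-SVP in the gas phase is 22.2 kcal/mol above the minimum at the reactant end of the path, with C10-S5 at 2.18 Å (bond order 0.39), C3-S5 at 2.53 Å (0.20). The point at 52% of that stretch is not the path's end: its energy stands 9.2 kcal/mol above the minimum at the product end of the path. The calculation finds a 13.0 kcal/mol reaction energy in electronic energy between the minima at the two ends of the path at B3LYP-D3(BJ)/def2-SVP in the gas phase.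

How high is the barrier? The calculation gives a 38.6 kcal/mol barrier in electronic energy above the minimum at the reactant end of the path at ωB97M-V/def2-TZVP//B3LYP-D3(BJ)/def2-SVP in the gas phase. Beside it stands a 22.2 kcal/mol barrier in electronic energy above the minimum at the reactant end of the path at B3LYP-D3(BJ)/def2-SVP in the gas phase. The blind forecast of 28.0 kcal/mol for the barrier in electronic energy above the minimum at the reactant end of the path at B3LYP-D3(BJ)/def2-SVP in the gas phase came out 5.8 kcal/mol too high. Oxidised sulfur needs a larger basis than def2-SVP. On the same geometries the more reliable ωB97M-V/def2-TZVP gives this step a reaction energy of +22.9 kcal/mol.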